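`C[C:1](=O)[O:6]/[CH:3]=[N:8]/c1ccccc1>>C[C:1](=O)[N:8](c1ccccc1)[CH:3]=[O:6]`

`CC(=O)c1ccc(/[N:8]=[CH:3]/[O:6][C:1](C)=O)cc1>>CC(=O)c1ccc([N:8]([C:1](C)=O)[CH:3]=[O:6])cc1`

The pair shown is made of two reactions of a single class: each time, from left to right as drawn, a Mumm rearrangement.

The single change between the two structures is the ring on N8: the phenyl member carries an unsubstituted phenyl ring there, and the 4-acetylphenyl member carries a ring with an acetyl group at the para position.

On the left-hand side of each reaction stands one molecule. An acetyl group is bonded through its carbonyl carbon, C1, to O6. O6 is bonded to C3, a carbon bearing one hydrogen, and C3 is double-bonded to N8, which bears the ring. On the right-hand side also stands one molecule, in which N8 is bonded to three carbons: C1 of the acetyl group, C3 and a ring carbon. C3 is a formyl carbon here, with O6 as its carbonyl oxygen.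

In both reactions, the new bond on the right-hand side is N8-C1, and O6-C1 is lost. C3-O6 rises to a double bond, and C3-N8 drops to a single bond.

The group that varies stands directly on N8, one of the atoms whose bonds change, on both sides of each reaction. Within that group, the ring acetyl of the 4-acetylphenyl member stands off these atoms, on the ring carbon para to the one bonded to N8, on both sides.

Reaction energies are ranked with their signs, the more negative being the lower, and not ranked at 1.0 kcal/mol or less apart; the structures of reactants and products were optimised once, at B3LYP-D3(BJ)/def2-SVP, and both levels use them; one definition serves both members: right-hand side less left-hand side, taken between the reactant and the product, each at its lowest located minimum; the four reaction energies are electronic energies, computed for the gas phase.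

At M06-2X/def2-TZVP the phenyl member shows a reaction energy of -15.0 kcal/mol, the 4-acetylphenyl member one of -9.6 kcal/mol: the phenyl member is lower in reaction energy by 5.4 kcal/mol.

For the reaction energy at ωB97M-V/def2-TZVP the calculation returns -16.4 kcal/mol for the phenyl member and -10.9 kcal/mol for the 4-acetylphenyl member: a difference of 5.5 kcal/mol, and the phenyl member lies lower.

The difference, the 4-acetylphenyl member's reaction energy less the phenyl member's, is what a formal exchange would cost or give: the 4-acetylphenyl member's reaction forwards together with the phenyl member's backwards.

The shifts from M06-2X/def2-TZVP to ωB97M-V/def2-TZVP are -1.4 kcal/mol (the phenyl member) and -1.3 kcal/mol (the 4-acetylphenyl member); the difference between the two changes by 0.1 kcal/mol, from +5.4 kcal/mol to +5.5 kcal/mol.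

In this class, where 141 pairs of 117 reactions are counted, the median shift of a reaction energy is 0.3 kcal/mol in size, the median change of a difference 0.2 kcal/mol; eight in ten differences change by 0.9 kcal/mol or less; a lower member is named at M06-2X/def2-TZVP in 108 pairs; at ωB97M-V/def2-TZVP that member stays lower in 105, gives way in none, and the call is too close in 3; this pair is one of the pairs counted for the class.

Looking ahead to the next pair of this class, the difference at M06-2X/def2-TZVP serves as the estimate at ωB97M-V/def2-TZVP, to within 0.9 kcal/mol eight times out of ten; the ranking is kept in 105 of 108 ranked pairs; single reaction energies are shifted more, but less than twice as much: 0.3 kcal/mol against 0.2 kcal/mol in the median; what is measured is the change of level, not the error of either level.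

For this pair the rule is off by 0.1 kcal/mol, a miss within the 0.9 kcal/mol that covers eight pairs in ten; and the phenyl member keeps the lower reaction energy from M06-2X/def2-TZVP to ωB97M-V/def2-TZVP.

How often such an estimate holds was counted on some computed cases of the class; for further cases it may hold less often.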